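Let us start with what is drawn on the board: `OC/[C:8](=[CH:2]\CCCC[CH:5]=[CH2:4])[CH:1]=[CH2:9]>>OC[C:8]1=[CH:1][CH2:9][CH2:4][C@@H:5]2CCCC[C@@H:2]21`. C8 carries the hydroxymethyl group, and it is joined to C1 and, by a double bond, to C2. C2 bears one hydrogen and a chain of four methylene groups, and that chain ends at C5. C5 is doubly bonded to C4, a methylene end, and C9 is the methylene end on the other side, doubly bonded to C1.

As drawn, from left to right, this step is an intramolecular Diels-Alder reaction.

We can read the bond changes from the two drawings. C2-C5 and C9-C4 are the new bonds. C2-C8, C1-C9 and C5-C4 each drop to a single bond, and C8-C1 rises to a double bond. The product has two six-membered rings, and they share C2-C5. The saddle point has the cis shape: where the two rings meet at a reacting carbon-carbon bond, the ring fusion is cis.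

So we have two questions for the board. How high is the barrier at each level? And how far apart are the numbers from one level to the next?

The level is B3LYP-D3(BJ)/def2-SVP in the gas phase, the energies are given in electronic energy and a barrier is counted from the reactant at its lowest located minimum, unless something else is named. That level is where the saddle point and the minima on both sides are optimised, and every other level here is a single point on those structures.

For this step the calculation gives a barrier that comes to 23.5 kcal/mol above the reactant at its lowest located minimum, in electronic energy at B3LYP-D3(BJ)/def2-SVP in the gas phase. Next comes a barrier that comes to 28.4 kcal/mol above the reactant at its lowest located minimum, in electronic energy at B3LYP/def2-SVP//B3LYP-D3(BJ)/def2-SVP in the gas phase. After that we write down a barrier that comes to 26.7 kcal/mol above the reactant at its lowest located minimum, in electronic energy at B3LYP-D3(BJ)/def2-TZVP//B3LYP-D3(BJ)/def2-SVP in the gas phase. The third single point brings a barrier that comes to 26.6 kcal/mol above the reactant at its lowest located minimum, in electronic energy at M06-2X/6-31G(d)//B3LYP-D3(BJ)/def2-SVP in the gas phase.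

Now the reaction energies, in the same order. Across the step we have a reaction energy of -42.2 kcal/mol between the reactant and the product, each at its lowest located minimum, in electronic energy at B3LYP-D3(BJ)/def2-SVP in the gas phase. Next comes a reaction energy of -39.3 kcal/mol between the reactant and the product, each at its lowest located minimum, in electronic energy at B3LYP/def2-SVP//B3LYP-D3(BJ)/def2-SVP in the gas phase. After that we write down a reaction energy of -35.3 kcal/mol between the reactant and the product, each at its lowest located minimum, in electronic energy at B3LYP-D3(BJ)/def2-TZVP//B3LYP-D3(BJ)/def2-SVP in the gas phase. The third single point brings a reaction energy of -46.8 kcal/mol between the reactant and the product, each at its lowest located minimum, in electronic energy at M06-2X/6-31G(d)//B3LYP-D3(BJ)/def2-SVP in the gas phase.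

Let us put the barriers side by side as shifts, taking the levels in that order once more. With B3LYP-D3(BJ)/def2-SVP as the reference, B3LYP/def2-SVP//B3LYP-D3(BJ)/def2-SVP gives a barrier, counted from the reactant at its lowest located minimum, that is 4.9 kcal/mol higher, in electronic energy in the gas phase. Then, with B3LYP-D3(BJ)/def2-SVP as the reference, B3LYP-D3(BJ)/def2-TZVP//B3LYP-D3(BJ)/def2-SVP gives a barrier, counted from the reactant at its lowest located minimum, that is 3.2 kcal/mol higher, in electronic energy in the gas phase. Finally, with B3LYP-D3(BJ)/def2-SVP as the reference, M06-2X/6-31G(d)//B3LYP-D3(BJ)/def2-SVP gives a barrier, counted from the reactant at its lowest located minimum, that is 3.1 kcal/mol higher, in electronic energy in the gas phase.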